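`COC(=O)[CH:4]=[N+:6]=[N-:2].CC[C:1]#[CH:9]`

Two bonds have to be made in this reaction, C4-C9 and N2-C1: `COC(=O)[CH:4]=[N+:6]=[N-:2].CC[C:1]#[CH:9]>>CC[C:1]1=[CH:9][C@H:4](C(=O)OC)[N:6]=[N:2]1`. As drawn, from left to right, this step is a 1,3-dipolar cycloaddition of a diazo compound to an alkyne. As drawn, no bond has to be broken outright; C4-N6 drops to a single bond, and the triple bond C9-C1 ends up as a double bond.

Read the labels on the left side. C4 is the diazo carbon: it carries one hydrogen and the methyl ester group, and it is bonded to N6, the middle nitrogen, which in turn is bonded to N2, the end nitrogen. N6 bears the formal plus charge and N2 the formal minus charge. On the alkyne, C9 is the terminal carbon with its hydrogen, and C1 is the inner carbon, with the ethyl group on it. So the new bonds tie the ester-bearing carbon C4 to the terminal carbon C9, and the end nitrogen N2 to the ethyl-bearing carbon C1. On the right side these atoms stand in one five-membered ring: from C4 go to N6, then N2, then C1, then C9, and back to C4. The drawing has a double bond between N6 and N2 and another between C1 and C9, and C4 is now a stereocentre holding its hydrogen and the ester group.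

Now for the numbers from the calculation. Unless the sentence names something else, read every energy as electronic energy at B3LYP-D3(BJ)/def2-SVP in the gas phase and every barrier as measured from the complex of the two partners. The bond orders are of Wiberg's kind, in the IAO basis.

Take the distances C4-C9 and N2-C1, the two bonds to be made: 1% into the stretch of the path in which the bonds change, the electronic energy at B3LYP-D3(BJ)/def2-SVP in the gas phase stands at 13.0 kcal/mol above the complex of the two partners; C4-C9 is 2.57 Å long (bond order 0.06), N2-C1 is 2.58 Å long (0.05).

Where does the transition state lie? The transition state is reached at 32% of the stretch of the path in which the bonds change.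

How high does it stand? The climb comes out as a 21.7 kcal/mol barrier in electronic energy above the complex of the two partners at B3LYP-D3(BJ)/def2-SVP in the gas phase. The same saddle point carries a 23.6 kcal/mol barrier in electronic energy above the complex of the two partners at ωB97M-V/def2-TZVP//B3LYP-D3(BJ)/def2-SVP in the gas phase.

How far have the forming bonds come there, in bond order? At the transition state the two forming bonds stand, on average, at 28% of their change in bond order; under 40% counts as early and over 60% as late, so it is early; the per cent of the stretch measures something else, the place on the way. Along the path the bonds change in one stage.

Back to C4-C9 and N2-C1: 99% into the stretch of the path in which the bonds change, the electronic energy at B3LYP-D3(BJ)/def2-SVP in the gas phase stands at 30.6 kcal/mol below the complex of the two partners; C4-C9 is 1.53 Å long (bond order 0.99), N2-C1 is 1.54 Å long (0.99). At 99% of that stretch the path is not yet at its end: the energy there lies 9.4 kcal/mol above the minimum at the product end of the path. The step comes with a -40.0 kcal/mol reaction energy in electronic energy between the minima at the two ends of the path at B3LYP-D3(BJ)/def2-SVP in the gas phase.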